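`C/[C:9]([N:4]=[N+:6]=[N-:2])=[N:8]\c1ccccc1F`

Notes to self, groups at the reacting atoms. C9 carries a methyl group and two nitrogens: the azide nitrogen N4 by a single bond and N8 by a double bond. N8 carries an ortho-fluorophenyl group, a benzene ring with fluorine on the ring carbon next to the one bonded to N8. The azide chain runs N4, N6, N2, with the formal plus charge on N6 and the formal minus charge on N2, the chain end. The whole step as drawn: `C/[C:9]([N:4]=[N+:6]=[N-:2])=[N:8]\c1ccccc1F>>C[c:9]1[n:4][n:6][n:2][n:8]1-c1ccccc1F`.

The step drawn here, read from left to right, is an azide-tetrazole ring closure.

There is one molecule on each side, and the two are isomers: no atom enters or leaves, and no hydrogen moves. The reactant is an open chain, and its one ring is the benzene ring of the aryl group. As drawn, N2 has N6 as its single neighbour, and N8 has two neighbours, C9 and the aryl carbon. The one bond that forms is N8-N2, which joins the chain end to the nitrogen that bears the aryl group. Drawing the product with localised bonds, C9-N4 rises to a double bond, and N8-C9 and N4-N6 each drop to a single bond. The methyl group and the aryl group stay on the atoms that carried them, and no bond within either is touched.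

New in the product is a five-membered tetrazole ring of one carbon and four nitrogens. C9 is now a ring carbon bearing the methyl group, N8 is a ring nitrogen bearing the aryl group, and N2 has two ring neighbours. The formal charges of the azide are gone.

Gas phase, electronic energies, barriers from the reactant at its lowest located minimum; the geometries come from B3LYP-D3(BJ)/def2-SVP.

This step's barrier is 15.1 kcal/mol at B3LYP/def2-SVP and 14.4 kcal/mol at B3LYP-D3(BJ)/def2-SVP: it moves by -0.7 kcal/mol.

Among the 355 steps of its class computed alike the median move is -0.6 kcal/mol; between -1.0 kcal/mol and -0.5 kcal/mol lie eight of ten: this step lies inside that span.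

A next step of this class computed alike: its barrier at B3LYP/def2-SVP plus the class's median, give or take 0.4 kcal/mol, is what to expect at B3LYP-D3(BJ)/def2-SVP: it held in eight of ten or more of these steps.

For this step the sum is 14.5 kcal/mol and the barrier at B3LYP-D3(BJ)/def2-SVP 14.4 kcal/mol: 0.1 kcal/mol apart, within the allowance.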